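`COC(=O)[N:4]=[N+:9]=[N-:8].C[C:5](C)=[CH:1]C(=O)C(F)(F)F`

Note to self, azide series. Read the groups off the drawings before touching any energy. The azide is the same everywhere, `COC(=O)[N:4]=[N+:9]=[N-:8]`: the ester group sits on N4, N9 is the middle nitrogen and N8 is the bare end. Every alkene has two methyl groups on C5. C1 carries one hydrogen and the group that varies. Here is the trifluoroacetyl case as drawn, labels included: `COC(=O)[N:4]=[N+:9]=[N-:8].C[C:5](C)=[CH:1]C(=O)C(F)(F)F>>COC(=O)[N:4]1[N:9]=[N:8][C:5](C)(C)[C@H:1]1C(=O)C(F)(F)F`.

In all four members N4 bonds to C1 and N8 bonds to C5. Two bonds form, and at the transition state the reacting atoms form a ring of five atoms. In the drawn product the ring holds N4, N9, N8, C5 and C1. C1-C5 drops to a single bond, and N4-N9 drops to a single bond too. The ester group stays on N4, now a ring atom next to C1.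

The difference sits directly on a reacting carbon. Two members put carbon on C1. In the trifluoroacetyl member, `C[C:5](C)=[CH:1]C(=O)C(F)(F)F`, that atom is a carbonyl carbon that also holds the trifluoromethyl group. In the ethyl member, `CC[CH:1]=[C:5](C)C`, it is a plain methylene carbon. The other two put oxygen on C1. The ethoxy member, `CCO[CH:1]=[C:5](C)C`, has an ethyl group on that oxygen. In the methoxycarbonyloxy member, `COC(=O)O[CH:1]=[C:5](C)C`, the same oxygen holds a carbonyl carbon with a methoxy group behind it. Two pairs, then: carbon on C1, oxygen on C1.

From these structures the forecaster reasoned that the ester group would drain density from the azide. It reasoned that the alkene should then push density from C5 toward N8 while C1 took up N4. The forecaster expected that the ethoxy oxygen would donate into the double bond and give the lowest barrier. The forecaster thought that the methoxycarbonyloxy member would come second, with the lone pair of its oxygen shared with the attached carbonyl. The ethyl group should give only weak donation and come third. The forecaster judged that the trifluoroacetyl member would have the highest barrier, with an electron-poor alkene meeting an electron-poor azide.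

Now the climb itself. What follows is electronic energy at ωB97M-V/def2-TZVP on geometries from B3LYP-D3(BJ)/def2-SVP in the gas phase, with each barrier counted from the separated molecules, wherever nothing else is named. The blind forecast that the barriers would rise in the order the ethoxy member, the methoxycarbonyloxy member, the ethyl member and the trifluoroacetyl member does not hold: in rising order of the barrier in electronic energy above the separated molecules at ωB97M-V/def2-TZVP//B3LYP-D3(BJ)/def2-SVP in the gas phase: the ethoxy member, 15.6 kcal/mol; the ethyl member, 20.2 kcal/mol; the methoxycarbonyloxy member, 21.4 kcal/mol; the trifluoroacetyl member, 23.5 kcal/mol. The spread in the calculation comes to a range of 7.9 kcal/mol between the lowest and the highest value of the barrier in electronic energy above the separated molecules at ωB97M-V/def2-TZVP//B3LYP-D3(BJ)/def2-SVP in the gas phase in the series.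

One quantity at a time from here. The calculation lines the members up in rising order of the reaction energy in electronic energy between the separate, relaxed molecules of the two sides at ωB97M-V/def2-TZVP//B3LYP-D3(BJ)/def2-SVP in the gas phase: the ethoxy member, -35.5 kcal/mol, and the methoxycarbonyloxy member, -35.5 kcal/mol, about the same; the ethyl member, -34.1 kcal/mol; the trifluoroacetyl member, -27.1 kcal/mol. Does the reaction energy go along with the barrier here?

Among the four members, in four of the five pairs that differ in both, the lower barrier in electronic energy above the separated molecules at ωB97M-V/def2-TZVP//B3LYP-D3(BJ)/def2-SVP in the gas phase goes with the lower reaction energy between the separate, relaxed molecules of the two sides, in the other one with the higher; in one further pair the barrier differs though the reaction energy does not.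

Charges are IAO charges and bond orders are Wiberg bond orders in the IAO basis, at B3LYP-D3(BJ)/def2-SVP. On the nitrogen side the members stand in rising order of the charge on N4 at the transition state: the ethoxy member, -0.30 e; the ethyl member, -0.25 e, and the methoxycarbonyloxy member, -0.25 e, about the same; the trifluoroacetyl member, -0.20 e. Does the charge on N4 go along with the barrier?

Among the four members, in every pair that differs in both, the lower barrier in electronic energy above the separated molecules at ωB97M-V/def2-TZVP//B3LYP-D3(BJ)/def2-SVP in the gas phase goes with the more negative charge on N4 at the transition state; in one further pair the barrier differs though that charge does not.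

At C1 the members stand in rising order of the charge on C1 at the transition state: the trifluoroacetyl member, -0.16 e; the ethyl member, -0.06 e; the methoxycarbonyloxy member, 0.09 e; the ethoxy member, 0.13 e. Does the charge on C1 go along with the barrier?

Among the four members, in five of the six pairs that differ in both, the lower barrier in electronic energy above the separated molecules at ωB97M-V/def2-TZVP//B3LYP-D3(BJ)/def2-SVP in the gas phase goes with the more positive charge on C1 at the transition state, in the other one with the more negative.

For N4-C1, the optimised structures give in rising order of the share of its change in bond order that N4-C1 has made at the transition state: the ethoxy member, 21%; the ethyl member, 28%, and the methoxycarbonyloxy member, 28%, about the same; the trifluoroacetyl member, 34%. On the carbon pair, N8-C5 stands at 44% of its change in bond order at the transition state of the trifluoroacetyl member, and N8-C5 stands at 39% of its change in bond order at the transition state of the ethyl member. On the oxygen pair, N8-C5 stands at 42% of its change in bond order at the transition state of the ethoxy member, and N8-C5 stands at 38% of its change in bond order at the transition state of the methoxycarbonyloxy member. The transition state is early in all four members. At the transition state of the ethoxy member, N8-C5 is further along than N4-C1.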